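What has to be known before any number means something? First, what stands on the reacting atoms. In `O=c1o[cH:6][cH:5][cH:4][c:2]1F`, C2 carries the fluorine and is joined to the carbonyl carbon of the ring, while C6 is joined to the ring oxygen. In `c1coc([C:3]#[CH:1])n1`, C3 carries a ring and C1 carries a hydrogen. That ring is five-membered and holds one oxygen and one nitrogen. The whole change is drawn as `O=c1o[cH:6][cH:5][cH:4][c:2]1F.c1coc([C:3]#[CH:1])n1>>O=C1O[C@@H:6]2[CH:5]=[CH:4][C@@:2]1(F)[C:3](c1ncco1)=[CH:1]2`. The step drawn here, read from left to right, is a Diels-Alder reaction of a 2-pyrone with an alkyne. Two bonds form, C2-C3 and C6-C1, and C4-C5 rises to a double bond, while C1-C3 drops from a triple to a double bond and C2-C4 and C5-C6 drop to single bonds.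

How high is the pass between these two ends? And when one saddle point can be quoted as several numbers, which of them is meant by the barrier? A convention has to come first: barriers are counted from the separated molecules; unless something else is named they are given in electronic energy, in the gas phase, at ωB97M-V/def2-TZVP//B3LYP-D3(BJ)/def2-SVP. On that footing the step has a 21.2 kcal/mol barrier in electronic energy above the separated molecules at ωB97M-V/def2-TZVP//B3LYP-D3(BJ)/def2-SVP in the gas phase.

That figure is bare electronic energy, so what changes as the other terms enter? With zero-point energy, the step shows a 21.7 kcal/mol barrier in electronic energy with zero-point energy above the separated molecules at ωB97M-V/def2-TZVP//B3LYP-D3(BJ)/def2-SVP in the gas phase. And enthalpy? The calculation places the saddle point at a 21.4 kcal/mol barrier in enthalpy above the separated molecules at ωB97M-V/def2-TZVP//B3LYP-D3(BJ)/def2-SVP in the gas phase. Alongside it, going from electronic energy to enthalpy at B3LYP-D3(BJ)/def2-SVP in the gas phase moves the barrier, counted from the separated molecules, by 0.2 kcal/mol, which counts as about the same.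

The free energy of activation is the difference in free energy between the saddle point and the separated molecules in their standard state. Here the step has a 34.1 kcal/mol barrier in free energy (harmonic, 1 atm) above the separated molecules at ωB97M-V/def2-TZVP//B3LYP-D3(BJ)/def2-SVP in the gas phase. How large is that step away from the electronic figure? Going from electronic energy to free energy (harmonic, 1 atm) at B3LYP-D3(BJ)/def2-SVP in the gas phase raises the barrier, counted from the separated molecules, by 12.9 kcal/mol.

Two choices remain inside the free energy. What does the treatment of the low modes do? The answer is a 35.3 kcal/mol barrier in free energy (low modes after Grimme, 1 atm) above the separated molecules at ωB97M-V/def2-TZVP//B3LYP-D3(BJ)/def2-SVP in the gas phase. And the standard state? For the harmonic treatment, the optimised path yields a 32.2 kcal/mol barrier in free energy (harmonic, 1 M) above the separated molecules at ωB97M-V/def2-TZVP//B3LYP-D3(BJ)/def2-SVP in the gas phase. For the Grimme treatment, the saddle point stands at a 33.4 kcal/mol barrier in free energy (low modes after Grimme, 1 M) above the separated molecules at ωB97M-V/def2-TZVP//B3LYP-D3(BJ)/def2-SVP in the gas phase.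

Where does the step lead? The step has a reaction energy of -32.2 kcal/mol in electronic energy between the minima at the two ends of the path at B3LYP-D3(BJ)/def2-SVP in the gas phase. It also has a reaction energy of -36.0 kcal/mol in electronic energy between the minima at the two ends of the path at ωB97M-V/def2-TZVP//B3LYP-D3(BJ)/def2-SVP in the gas phase.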